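`C=C[C:3]#[N+:8][O-:6].CC[C:7](C(F)(F)F)=[O:4]`

The ring in which the bonds change has five atoms, C3, N8, O6, C7 and O4, and the reaction as drawn shows where they come from: `C=C[C:3]#[N+:8][O-:6].CC[C:7](C(F)(F)F)=[O:4]>>C=C[C:3]1=[N:8][O:6][C@@:7](CC)(C(F)(F)F)[O:4]1`. As drawn, from left to right, this step is a 1,3-dipolar cycloaddition of a nitrile oxide to a carbonyl group. Two bonds form, C3-O4 and O6-C7, while C3-N8 drops to a double bond and O4-C7 drops to a single bond. C7 carries the ethyl group and the trifluoromethyl group, and in the product it is the ring carbon between O6 and O4.

Anyone who quotes a barrier for this step owes three answers. Which kind of energy is meant? Counted from where? And how far does the figure move when either answer changes?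

The terms have to be fixed before any figure: what follows is electronic energy at ωB97M-V/def2-TZVP on geometries from B3LYP-D3(BJ)/def2-SVP in the gas phase, with each barrier counted from the separated molecules, wherever nothing else is named. The step then faces a barrier of 8.1 kcal/mol in electronic energy above the separated molecules at ωB97M-V/def2-TZVP//B3LYP-D3(BJ)/def2-SVP in the gas phase. What happens to that figure once the molecules vibrate? With zero-point energy the step has a barrier of 9.2 kcal/mol in electronic energy with zero-point energy above the separated molecules at ωB97M-V/def2-TZVP//B3LYP-D3(BJ)/def2-SVP in the gas phase.

The enthalpy of activation is the heat content of the transition state minus that of the starting molecules, with zero-point and thermal energy included. Taken that way, the step has a barrier of 8.5 kcal/mol in enthalpy above the separated molecules at ωB97M-V/def2-TZVP//B3LYP-D3(BJ)/def2-SVP in the gas phase.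

What does free energy make of it? The harmonic treatment brings a barrier of 22.6 kcal/mol in free energy (harmonic, 1 atm) above the separated molecules at ωB97M-V/def2-TZVP//B3LYP-D3(BJ)/def2-SVP in the gas phase. Does that figure depend on how the low modes are handled? The treatment after Grimme brings a barrier of 23.0 kcal/mol in free energy (low modes after Grimme, 1 atm) above the separated molecules at ωB97M-V/def2-TZVP//B3LYP-D3(BJ)/def2-SVP in the gas phase. And the standard state, which a careful reader checks next? The harmonic value becomes a barrier of 20.7 kcal/mol in free energy (harmonic, 1 M) above the separated molecules at ωB97M-V/def2-TZVP//B3LYP-D3(BJ)/def2-SVP in the gas phase. The treatment after Grimme ends at a barrier of 21.1 kcal/mol in free energy (low modes after Grimme, 1 M) above the separated molecules at ωB97M-V/def2-TZVP//B3LYP-D3(BJ)/def2-SVP in the gas phase.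

All of these count from the separated molecules. The two partners can also meet in a complex, and that minimum at the reactant end of the path is a zero of its own. How far apart do the two zeros lie? Counted from the complex of the two partners the barrier in electronic energy at B3LYP-D3(BJ)/def2-SVP in the gas phase is 8.2 kcal/mol higher than counted from the separated molecules. Keep basis-set superposition in mind: with a double-zeta basis, partners that sit close use each other's basis functions, so the complex and the saddle point both come out a few kcal/mol too low relative to the separated molecules. What does the count from the complex look like in the terms fixed above? Here the step has a barrier of 14.2 kcal/mol in electronic energy above the complex of the two partners at ωB97M-V/def2-TZVP//B3LYP-D3(BJ)/def2-SVP in the gas phase. In free energy the same zero brings a barrier of 16.5 kcal/mol in free energy (harmonic, 1 atm) above the complex of the two partners at ωB97M-V/def2-TZVP//B3LYP-D3(BJ)/def2-SVP in the gas phase.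

Where does the step lead? The path shows a reaction energy of -27.6 kcal/mol in electronic energy between the minima at the two ends of the path at B3LYP-D3(BJ)/def2-SVP in the gas phase. The same path has a reaction energy of -36.7 kcal/mol in electronic energy between the minima at the two ends of the path at ωB97M-V/def2-TZVP//B3LYP-D3(BJ)/def2-SVP in the gas phase.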